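`CCCS(=O)(=O)[N:7]=[S@:4](C)[CH2:1][CH:8]=[CH2:3]`

C3-N7 has to be made and C1-S4 has to be broken in `CCCS(=O)(=O)[N:7]=[S@:4](C)[CH2:1][CH:8]=[CH2:3]>>CCCS(=O)(=O)[N:7]([CH2:3][CH:8]=[CH2:1])[S:4]C`. I read the labels off one by one. C1 is the methylene carbon on S4, C8 is the middle carbon of the allyl chain, and C3 is its terminal alkene carbon. N7 carries the sulfonyl group and stays on S4. S4 keeps its methyl group. So the new bond goes to the other end of the allyl chain. C3-C8 drops to a single bond, and so does S4-N7. C8-C1 rises to a double bond. The chain ends up on N7 through C3, and C1 becomes the terminal alkene carbon. As drawn, from left to right, this step is a [2,3] rearrangement of an allyl sulfilimine to an N-allyl sulfenamide.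

I work with the saddle point and the minima on both sides as optimised at B3LYP-D3(BJ)/def2-SVP in the gas phase. Every other level is a single point on those geometries. That leaves me with three questions. How high is the barrier at each level? What is the reaction energy at each level? By how much does each barrier differ from the one at the geometry's own level? I take them in that order. Unless the sentence names something else, read every energy as electronic energy at B3LYP-D3(BJ)/def2-SVP in the gas phase and every barrier as measured from the reactant at its lowest located minimum.

I start at the geometry's own level, where the calculation finds a barrier of 9.5 kcal/mol at B3LYP-D3(BJ)/def2-SVP in the gas phase, in electronic energy, above the reactant at its lowest located minimum. I commit to that as my reference. The first single point brings a barrier of 10.7 kcal/mol at B3LYP/6-31G(d)//B3LYP-D3(BJ)/def2-SVP in the gas phase, in electronic energy, above the reactant at its lowest located minimum. With the basis set held, the next one yields a barrier of 14.4 kcal/mol at M06-2X/6-31G(d)//B3LYP-D3(BJ)/def2-SVP in the gas phase, in electronic energy, above the reactant at its lowest located minimum. Then comes a barrier of 15.4 kcal/mol at ωB97X-D/def2-SVP//B3LYP-D3(BJ)/def2-SVP in the gas phase, in electronic energy, above the reactant at its lowest located minimum. I close the row with a barrier of 19.6 kcal/mol at ωB97X-D/def2-TZVP//B3LYP-D3(BJ)/def2-SVP in the gas phase, in electronic energy, above the reactant at its lowest located minimum.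

Now the product end of the path. I begin again at the reference level and note a -25.8 kcal/mol reaction energy at B3LYP-D3(BJ)/def2-SVP in the gas phase, in electronic energy, between the reactant and the product, each at its lowest located minimum. The first single point has a -25.6 kcal/mol reaction energy at B3LYP/6-31G(d)//B3LYP-D3(BJ)/def2-SVP in the gas phase, in electronic energy, between the reactant and the product, each at its lowest located minimum. After it I write down a -26.8 kcal/mol reaction energy at M06-2X/6-31G(d)//B3LYP-D3(BJ)/def2-SVP in the gas phase, in electronic energy, between the reactant and the product, each at its lowest located minimum. Then I have a -28.8 kcal/mol reaction energy at ωB97X-D/def2-SVP//B3LYP-D3(BJ)/def2-SVP in the gas phase, in electronic energy, between the reactant and the product, each at its lowest located minimum. The row ends with a -19.4 kcal/mol reaction energy at ωB97X-D/def2-TZVP//B3LYP-D3(BJ)/def2-SVP in the gas phase, in electronic energy, between the reactant and the product, each at its lowest located minimum.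

One question is left: how large is each gap to the reference barrier? I keep the same order of levels. To begin, from B3LYP-D3(BJ)/def2-SVP to B3LYP/6-31G(d)//B3LYP-D3(BJ)/def2-SVP the barrier, counted from the reactant at its lowest located minimum, rises by 1.2 kcal/mol; both barriers are in electronic energy in the gas phase. Next, from B3LYP-D3(BJ)/def2-SVP to M06-2X/6-31G(d)//B3LYP-D3(BJ)/def2-SVP the barrier, counted from the reactant at its lowest located minimum, rises by 4.9 kcal/mol; both barriers are in electronic energy in the gas phase. Then, from B3LYP-D3(BJ)/def2-SVP to ωB97X-D/def2-SVP//B3LYP-D3(BJ)/def2-SVP the barrier, counted from the reactant at its lowest located minimum, rises by 5.9 kcal/mol; both barriers are in electronic energy in the gas phase. And at the end of the row, from B3LYP-D3(BJ)/def2-SVP to ωB97X-D/def2-TZVP//B3LYP-D3(BJ)/def2-SVP the barrier, counted from the reactant at its lowest located minimum, rises by 10.1 kcal/mol; both barriers are in electronic energy in the gas phase.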